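`C[SiH2:5][CH2:4]/[CH:7]=[CH:3]/c1ccc(F)cc1>>C[SiH2:5][C@H:3](c1ccc(F)cc1)[CH:7]=[CH2:4]`

`C[Si](C)(C)O/[CH:3]=[CH:7]/[CH2:4][SiH2:5]C>>C[Si](C)(C)O[C@@H:3]([SiH2:5]C)[CH:7]=[CH2:4]`

Read from left to right, both reactions drawn here are of one class: each is a 1,3-silyl shift of an allylsilane.

The single change between the two structures is the group on C3: the 4-fluorophenyl member carries a 4-fluorophenyl ring there, and the trimethylsiloxy member carries a trimethylsiloxy group, attached to C3 through its oxygen. In the ring, the fluorine stands at the position opposite the carbon bonded to C3. In the siloxy group, the oxygen links C3 to a second silicon atom bearing three methyl groups. The remainder of each reactant is the same: a methylsilyl group, with Si5 bearing one methyl group and two hydrogens, is bonded to the methylene carbon C4; C4 is bonded to C7; and a trans double bond joins C7 to C3. In both reactions the Si5-C3 bond forms and the Si5-C4 bond breaks. The C7-C3 bond drops to a single bond, and the C4-C7 bond rises to a double bond. The changed group therefore sits directly on a reacting atom, the carbon at which the new bond to silicon forms. Each product has a terminal alkene with C4 as its methylene end, and C3 is a stereocentre bearing Si5, C7, one hydrogen and the varied group.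

The geometries come from B3LYP-D3(BJ)/def2-SVP for both levels; a gap is called only where it is larger than 1.0 kcal/mol; the two barriers have the same kind of zero: the reactant at its lowest located minimum; the numbers compared are electronic energies in the gas phase. The barriers at M06-2X/def2-TZVP are 45.3 kcal/mol for the 4-fluorophenyl member and 53.8 kcal/mol for the trimethylsiloxy member, a gap of 8.5 kcal/mol with the 4-fluorophenyl member as the lower. The 4-fluorophenyl member comes to a barrier of 47.1 kcal/mol at ωB97M-V/def2-TZVP, the trimethylsiloxy member to one of 54.9 kcal/mol: the two lie 7.8 kcal/mol apart, and the 4-fluorophenyl member has the lower barrier. The barriers move by +1.8 kcal/mol for the 4-fluorophenyl member and by +1.1 kcal/mol for the trimethylsiloxy member between M06-2X/def2-TZVP and ωB97M-V/def2-TZVP; taken as the trimethylsiloxy member's barrier less the 4-fluorophenyl member's, the gap is +8.5 kcal/mol at M06-2X/def2-TZVP and +7.8 kcal/mol at ωB97M-V/def2-TZVP, a move of 0.7 kcal/mol. Over 245 counted pairs, made of 186 reactions of this class, barriers move by 1.4 kcal/mol in the median, gaps by 0.2 kcal/mol, each taken without its sign; in eight of ten pairs the gap moves by 0.6 kcal/mol at most; the order that is called at M06-2X/def2-TZVP, in 153 pairs, stands at ωB97M-V/def2-TZVP in 140, is turned round in none and is too close to call in 13; the count takes in this pair too. Where a further pair of the class comes in, the gap at M06-2X/def2-TZVP carries over to ωB97M-V/def2-TZVP as it is, within 0.6 kcal/mol in eight cases of ten; a single barrier is another matter: its median move, 1.4 kcal/mol, is at least twice the gap's, 0.2 kcal/mol; what is counted is what the change of level does to a pair's gap, not the error of either level. For this pair the gap's move is 0.7 kcal/mol: beyond the 0.6 kcal/mol that covers eight cases of ten; the 4-fluorophenyl member has the lower barrier at M06-2X/def2-TZVP and at ωB97M-V/def2-TZVP alike: the order holds.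

How often such an estimate holds was counted on some computed cases of the class; for further cases it may hold less often.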